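`C[B:2](C)[O:4][C:6](c1ccoc1)=[CH2:3].C[CH:7]=[O:5]`

Groups at the reacting atoms, as drawn: C6 carries O4, the methylene end C3 and a furan ring, joined through a ring carbon one atom removed from the ring oxygen; O4 is bonded to B2, and B2 carries two methyl groups. The aldehyde has a methyl group and a hydrogen on C7, with O5 double-bonded to it. Whole step: `C[B:2](C)[O:4][C:6](c1ccoc1)=[CH2:3].C[CH:7]=[O:5]>>C[B:2](C)[O:5][C@H:7](C)[CH2:3][C:6](c1ccoc1)=[O:4]`. The step drawn here, read from left to right, is an aldol addition of a boron enolate to an aldehyde over a ring of six in which boron passes from the enolate's oxygen to the aldehyde's.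

Left side: the boron enolate `[CH2:3]=[C:6]([O:4][B:2](C)C)c1ccoc1` and the aldehyde `C[CH:7]=[O:5]`, two separate molecules. Right side: one molecule, `C[B:2](C)[O:5][C@H:7](C)[CH2:3][C:6](=[O:4])c1ccoc1`, a ketone with a boron-bound oxygen on the carbon two along from the carbonyl carbon. New on the product side: C3-C7, joining the enolate's methylene end to the aldehyde carbon, and B2-O5. Gone: O4-B2. C6-O4 rises to a double bond and is the ketone carbonyl of the product. C3-C6 drops to a single bond, and O5-C7 drops to a single bond. C3 ends as a methylene between C6 and C7. C7 now carries four different groups: O5, C3, a methyl group and a hydrogen. The product is drawn with one defined configuration there; neither reactant has a stereocentre.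

The geometries come from B3LYP-D3(BJ)/def2-SVP and stay the same at both levels; each reaction energy is taken between the separate, relaxed molecules of the two sides; electronic energies in the gas phase are used throughout. The reaction energy of this step is -27.0 kcal/mol at B3LYP/def2-SVP, -31.2 kcal/mol at B3LYP-D3(BJ)/def2-SVP; that is a shift of -4.2 kcal/mol. Over 70 counted steps of this class, shifts run from -7.6 kcal/mol to -2.6 kcal/mol in eight cases of ten, with a median of -5.9 kcal/mol; this step is among those counted and lies inside that span. For a further step in this class, the class's rule gives that step's reaction energy at B3LYP-D3(BJ)/def2-SVP as the one at B3LYP/def2-SVP less 5.9 kcal/mol, allowing 3.3 kcal/mol (how far that span reaches from its median); the margin tells how well the one level can stand in for the other in this class, not how accurate either is; the margin, 3.3 kcal/mol, is more than half of the median's 5.9 kcal/mol: the rule tells which way the reaction energy shifts rather than by how much. On this step: -27.0 kcal/mol less 5.9 kcal/mol gives -32.9 kcal/mol, against -31.2 kcal/mol at B3LYP-D3(BJ)/def2-SVP, 1.7 kcal/mol away, inside the margin; if the 5.9 kcal/mol is left out, the gap comes to 4.2 kcal/mol.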